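In `[BH3-:4][NH3+:2].C1CC1[CH:5]=[O:9]>>[BH2:4][NH2:2].C1CC1[CH2:5][OH:9]`, two bonds have to be made, H2-O9 and H4-C5, and two have to be broken, H2-N2 and B4-H4. The partners are ammonia borane, `[BH3-:4][NH3+:2]`, and the aldehyde `C1CC1[CH:5]=[O:9]`. In ammonia borane a boron atom and a nitrogen atom are joined directly: B4 carries three hydrogens, among them H4, and a formal negative charge, while N2 carries three hydrogens, among them H2, and a formal positive charge. The two hydrogens that leave stand on neighbouring atoms of one molecule, one at each end of the boron-nitrogen link. In the aldehyde, C5 carries one hydrogen, a double bond to O9 and a three-membered carbon ring. O9 has no other neighbour. The two atoms of this double bond are the ones that receive hydrogen: H4 arrives at C5, and H2 arrives at O9. The labels thus pair the hydrogen on boron with carbon and the hydrogen on nitrogen with oxygen. C5-O9 drops to a single bond. No bond of the three-membered ring stands among those that change, and the ring reaches the product as drawn. That product is the alcohol `C1CC1[CH2:5][OH:9]`, in which C5 carries two hydrogens, the former H4 among them, and O9 carries the former H2. The other product is aminoborane, `[BH2:4][NH2:2]`, with two hydrogens on each of B4 and N2 and no formal charge on either atom. The net change is the passage of two hydrogens from one molecule to the other: the aldehyde is reduced to the alcohol in one step, and one saddle point separates the two sides.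

Each number in a solvent rests on single points at the gas-phase geometries, in electronic energy at B3LYP-D3(BJ)/def2-SVP, and is set against the gas phase; the barrier is counted from the complex of the two partners; up to 0.5 kcal/mol counts as about the same. The calculation gives a barrier of 15.7 kcal/mol in the gas phase. In acetonitrile the conductor-like model raises the barrier by 3.3 kcal/mol and SMD raises it by 4.4 kcal/mol. In toluene the conductor-like model raises the barrier by 1.9 kcal/mol and SMD raises it by 2.0 kcal/mol. Acetonitrile leaves the barrier 1.4 kcal/mol above where toluene leaves it, both in the conductor-like model. By charge is meant the IAO charge. The named atoms are the hydrogens H2 and H4, the nitrogen N2, the boron B4, the aldehyde carbon C5 and the aldehyde oxygen O9; at them H2-N2 and B4-H4 break, H2-O9 and H4-C5 form, and C5-O9 drops to a single bond. The named atoms bear about as much charge, whatever its sign, at the transition state as at the reactant end of the path. In every 100 steps computed alike whose named atoms bear about as much charge, signs aside, at the transition state, acetonitrile in the conductor-like model lowers the barrier in 54, raises it in 13 and leaves it about the same in 33: this step belongs to the 13 with the higher barrier; in SMD acetonitrile raises this step's barrier.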